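The forecaster's first look fell on this drawing: `S(c1cc(c(cc1C)OC)C(=O)N1CCOCC1)c1sc(NC(=O)c2ccc([nH]2)C[N:2](C)CCC[CH2:8][Br:4])nc1>>c1c([nH]c(C[N+:2]2(C)[CH2:8]CCC2)c1)C(Nc1ncc(s1)Sc1c(cc(c(C(N2CCOCC2)=O)c1)OC)C)=O.[Br-:4]`.

In kind, the step is a ring closure in which an amine displaces bromide from its own chain.

What do the structures show? In the reactant, N2 is a tertiary amine nitrogen that bears a methyl group, a methylene group on the pyrrole ring and a four-carbon chain. The terminal carbon of that chain is C8, and C8 carries Br4. Between the two sides, N2-C8 forms and C8-Br4 breaks. The product has a five-membered ring with a positively charged nitrogen, and bromide stands apart as an anion.

What should such a step cost? The forecaster thought of charge before anything else. It reasoned that two neutral groups would become a cation and an anion. That change should weigh most in the gas phase. An intermolecular version would have a late transition state.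

What might lower the cost? The forecaster argued that closing a five-membered ring would help. Bromide should be a good leaving group. The forecaster judged N2 fairly nucleophilic. It also judged C8 an unhindered primary carbon. The forecaster expected only partial relief. It concluded that the barrier should stand below a typical intermolecular value in the gas phase.

What should the transition state look like? The forecaster expected it to stay late on the leaving side. C8-Br4 should be clearly stretched. N2-C8 should be fairly advanced but should remain above its final length.

What is the barrier? A neural network potential named OrbMol v2 produced the coordinates and energies. Gas-phase electronic energy is meant, counted from the minimum at the start of the path. The calculation arrives at a 28.0 kcal/mol barrier. The blind guess of 24.0 kcal/mol for the barrier proved 4.0 kcal/mol too low. The barrier belongs to one starting conformer.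

What does the whole step come to? The balance between the two sides is a 1.7 kcal/mol reaction energy from start to end of the path, the products lying together as an ion pair.

How far have the two bonds changed at the transition state? GFN2-xTB supplied the Wiberg bond orders. The saddle point carries a bond order of 0.52 for C8-Br4 at the saddle point and a bond order of 0.36 for N2-C8.

What of the bond that breaks? The optimised reactant has C8-Br4 measuring 1.95 Å at the reactant end, and the saddle point has C8-Br4 measuring 2.54 Å at the transition state. The guess of 2.55 Å for C8-Br4 lay 0.01 Å too long.

And the bond that forms? The optimised product has N2-C8 measuring 1.53 Å at the path's end, and the saddle point has an N2-C8 separation of 1.98 Å at the saddle. The guess of 2.05 Å for N2-C8 proved 0.07 Å too long. The potential stands in for ωB97M-V in def2-TZVPD. The uphill reaction energy belongs to the gas phase. A polar solvent stabilises the ammonium and bromide ions, and there such a ring closure runs downhill.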